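`O=[C:9]1[CH:7]=[C:1](C(F)(F)F)[C@@H:8]1c1ccoc1`

Which of the bonds C9-C8, C9-C7, C1-C8 and C7-C1 have to be made, and which broken, in `O=[C:9]1[CH:7]=[C:1](C(F)(F)F)[C@@H:8]1c1ccoc1>>O=[C:9]=[CH:7]/[C:1](C(F)(F)F)=[CH:8]\c1ccoc1`? The step drawn here, read from left to right, is an electrocyclic ring opening of a cyclobutenone to a vinylketene.

What is the reactant? It is the ketone `O=[C:9]1[CH:7]=[C:1](C(F)(F)F)[C@@H:8]1c1ccoc1`, with a four-membered ring of C9, C7, C1 and C8. C9 is the carbonyl carbon, doubly bonded to its oxygen and singly bonded to C7 and C8. C7 bears one hydrogen and is joined to C1 by the ring's double bond. C1 carries the trifluoromethyl group. C8 is the one saturated carbon of the ring. It bears a hydrogen and a furan ring, and it is drawn with a defined configuration.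

Which bond is lost? C9-C8 breaks. No bond forms between atoms that were apart in the reactant, and the four-membered ring opens to a chain.

What becomes of the other three ring bonds? C9-C7 rises to a double bond. C1-C8 rises to a double bond. C7-C1 drops to a single bond.

What stays in place? The oxygen stays on C9, the trifluoromethyl group on C1, the furan ring on C8, and one hydrogen each on C7 and C8. The bonds of the furan ring are the same on both sides as drawn.

What is new in the product? In `O=[C:9]=[CH:7]/[C:1](=[CH:8]\c1ccoc1)C(F)(F)F`, C9 is the central carbon of a ketene, with double bonds to its oxygen and to C7. C8 is now an alkene carbon, and its stereocentre is gone.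

Barriers from the minimum at the reactant end of the path, in electronic energy, in the gas phase, on geometries optimised at B3LYP-D3(BJ)/def2-SVP. Between M06-2X/def2-TZVP and ωB97M-V/def2-TZVP this step's barrier moves by +1.3 kcal/mol: from 28.4 kcal/mol to 29.7 kcal/mol. Among the 91 steps of its class computed alike the median move is +0.9 kcal/mol; between +0.6 kcal/mol and +1.5 kcal/mol lie eight of ten: this step lies inside that span. What to allow for on a next step of this class computed alike: 0.6 kcal/mol around the barrier at M06-2X/def2-TZVP with the class's median added, as in eight of ten or more of these steps. Held against this step: the sum, 29.3 kcal/mol, lies 0.4 kcal/mol from the barrier at ωB97M-V/def2-TZVP, 29.7 kcal/mol: inside the allowance.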